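The step as drawn is `C[N+:2](=[CH2:5])[CH-:8]/[C:7](C)=[C:4](/c1ccccn1)[CH3:6]>>C[N:2]([CH3:5])/[CH:8]=[C:7](/C)[C:4](c1ccccn1)=[CH2:6]`. In the reactant, N2 carries the positive charge and three carbons: a methyl group, the methylene end C5, and C8, which carries the negative charge. C8 is bonded to C7. C7 bears a methyl group and a double bond to C4. C4 bears a pyridine ring, joined through the ring carbon next to the ring nitrogen, and the methyl carbon C6, which holds H6.

Which bonds must change? H6 leaves C6, so the H6-C6 bond breaks, and H6 arrives on C5, where the H6-C5 bond forms. Between these two ends the drawing moves the double bonds: C6-C4 and C7-C8 each rise to a double bond, while C4-C7 and N2-C5 each drop to a single bond. The product carries no formal charges. The step drawn here, read from left to right, is a [1,6] shift of hydrogen from a methyl group, cis to the dipole on the far carbon of the vinyl group, to the methylene end of a vinyl azomethine ylide, giving an N-methyl-1-aminodiene.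

Where does the path come from? The saddle point and the minima on both sides were optimised at B3LYP-D3(BJ)/def2-SVP in gas phase, and each further level below is a single point on those geometries. How high is the barrier at the level of the geometry, and how far does the number differ from one level to another?

Unless something else is named, barriers are counted from the reactant at its lowest located minimum and given in electronic energy, in the gas phase, at B3LYP-D3(BJ)/def2-SVP. For the passage of H6 from C6 to C5, the calculation gives a 4.2 kcal/mol barrier at B3LYP-D3(BJ)/def2-SVP in the gas phase, in electronic energy, above the reactant at its lowest located minimum. The step as a whole comes out with a -21.0 kcal/mol reaction energy at B3LYP-D3(BJ)/def2-SVP in the gas phase, in electronic energy, between the reactant and the product, each at its lowest located minimum.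

What does the nearest level by name give, the one that keeps the basis set of the geometry's level? Its single point yields a 4.4 kcal/mol barrier at B3LYP/def2-SVP//B3LYP-D3(BJ)/def2-SVP in the gas phase, in electronic energy, above the reactant at its lowest located minimum. Beside that barrier stands a -21.1 kcal/mol reaction energy at B3LYP/def2-SVP//B3LYP-D3(BJ)/def2-SVP in the gas phase, in electronic energy, between the reactant and the product, each at its lowest located minimum. From B3LYP-D3(BJ)/def2-SVP to B3LYP/def2-SVP//B3LYP-D3(BJ)/def2-SVP the barrier, counted from the reactant at its lowest located minimum, moves by 0.2 kcal/mol: the two values count as about the same; both barriers are in electronic energy in the gas phase.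

And if the functional of the geometry's level stays and only the basis set changes? This single point comes to a 4.3 kcal/mol barrier at B3LYP-D3(BJ)/6-31G(d)//B3LYP-D3(BJ)/def2-SVP in the gas phase, in electronic energy, above the reactant at its lowest located minimum. For the whole step it has a -22.5 kcal/mol reaction energy at B3LYP-D3(BJ)/6-31G(d)//B3LYP-D3(BJ)/def2-SVP in the gas phase, in electronic energy, between the reactant and the product, each at its lowest located minimum. From B3LYP-D3(BJ)/def2-SVP to B3LYP-D3(BJ)/6-31G(d)//B3LYP-D3(BJ)/def2-SVP the barrier, counted from the reactant at its lowest located minimum, moves by 0.1 kcal/mol: the two values count as about the same; both barriers are in electronic energy in the gas phase.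

What does a change of functional on that second basis set give? Here the calculation finds a 5.0 kcal/mol barrier at M06-2X/6-31G(d)//B3LYP-D3(BJ)/def2-SVP in the gas phase, in electronic energy, above the reactant at its lowest located minimum. The whole step stands at a -25.2 kcal/mol reaction energy at M06-2X/6-31G(d)//B3LYP-D3(BJ)/def2-SVP in the gas phase, in electronic energy, between the reactant and the product, each at its lowest located minimum. From B3LYP-D3(BJ)/def2-SVP to M06-2X/6-31G(d)//B3LYP-D3(BJ)/def2-SVP the barrier, counted from the reactant at its lowest located minimum, moves by 0.8 kcal/mol: the two values count as about the same; both barriers are in electronic energy in the gas phase.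

One level remains, with another functional and another basis set. What does it give for the same saddle point? Its single point yields a 4.4 kcal/mol barrier at PBE0-D3(BJ)/def2-TZVP//B3LYP-D3(BJ)/def2-SVP in the gas phase, in electronic energy, above the reactant at its lowest located minimum. For the whole step it comes to a -20.1 kcal/mol reaction energy at PBE0-D3(BJ)/def2-TZVP//B3LYP-D3(BJ)/def2-SVP in the gas phase, in electronic energy, between the reactant and the product, each at its lowest located minimum. From B3LYP-D3(BJ)/def2-SVP to PBE0-D3(BJ)/def2-TZVP//B3LYP-D3(BJ)/def2-SVP the barrier, counted from the reactant at its lowest located minimum, moves by 0.2 kcal/mol: the two values count as about the same; both barriers are in electronic energy in the gas phase.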